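Notes on one step: `Cl[C:3]([CH:4]=[C:9]=[O:2])=[O:10].CC(C)[C:8](C)=[O:1]>>CC(C)[C@:8]1(C)[O:10][C:3](Cl)=[CH:4][C:9](=[O:2])[O:1]1`.

On seeing these structures the forecaster pictured a ring closure in which C9, C4, C3 and O10 would act as a four-atom unit and C8 and O1 as a two-atom unit. As drawn, from left to right, this step is a [4+2] cycloaddition of an alpha-oxoketene with a carbonyl compound to a 1,3-dioxin-4-one. Partner A is `[O:2]=[C:9]=[CH:4][C:3](=[O:10])Cl`, which bears O2, C3, C4, C9 and O10, and partner B is `C[C:8](=[O:1])C(C)C`, which bears O1 and C8.

Reading the drawing: two bonds form, O10-C8 and C9-O1. C3-C4 rises to a double bond. C4-C9, O10-C3 and C8-O1 each drop to a single bond. The chlorine stays on C3, and C8 keeps its methyl and isopropyl groups. The drawn product is a six-membered ring.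

Now the forecast. The forecaster reasoned that C9 should be very electrophilic and that the chlorine on C3 should withdraw further. It reasoned that O1 would be the nucleophilic end and would engage C9 ahead of the second bond. The forecaster argued that O10 would be a weak nucleophile and that C8 would be rather electron-rich (a mistake, as a ketone's carbonyl carbon is electron-poor) and encumbered by its two groups. The O10-C8 distance should therefore still be long at the transition state, while C9-O1 should be well on its way. The forecaster judged that partner A should add readily to a simple ketone. A cost should still come from distorting C8 toward a tetrahedral carbon, and the barrier should come from the balance of those two. The forecaster reasoned that with one bond substantially formed and the other still distant the transition state would be central.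

On to the calculation. The optimised saddle point has a single imaginary frequency of 119i cm-1. In that mode, O10-C8 makes up 50% of the stretching of the two forming bonds in the imaginary mode.

Distances next, one bond at a time. The saddle point has O10-C8 measuring 2.34 Å at the transition state. The forecast of 2.20 Å for O10-C8 was 0.14 Å too short, which counts as a hit. The same structure has C9-O1 measuring 1.70 Å. The forecast of 1.75 Å for C9-O1 was 0.05 Å too long, which counts as a hit. For scale, the path ends with O10-C8 measuring 1.46 Å at the product end of the path and C9-O1 measuring 1.38 Å.

Then the electrons. The charges are IAO charges and the bond orders are of Wiberg's kind, in the IAO basis, at B3LYP-D3(BJ)/def2-SVP. The oxygen of the ketone carries a charge of -0.44 e on O1 at the reactant end of the path and then a charge of -0.30 e on O1 at the transition state. The ketene carbon it meets carries a charge of 0.52 e on C9 at the reactant end of the path and then a charge of 0.47 e on C9 at the transition state. For the frontier orbitals, the calculation places the HOMO of partner B at -6.6 eV at B3LYP-D3(BJ)/def2-SVP and the LUMO of partner A at -2.4 eV at B3LYP-D3(BJ)/def2-SVP. Across the two partners, the gap from the HOMO of partner B to the LUMO of partner A at B3LYP-D3(BJ)/def2-SVP, 4.2 eV, is smaller than the gap from the HOMO of partner A to the LUMO of partner B at B3LYP-D3(BJ)/def2-SVP, 7.5 eV.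

What do the bonds look like at the saddle point? The two new ones stand at an O10-C8 bond order of 0.10 at the transition state and a C9-O1 bond order of 0.50. The chain of partner A has a C3-C4 bond order of 1.27, an O10-C3 bond order of 1.66 and a C4-C9 bond order of 1.35. The carbonyl of partner B has a C8-O1 bond order of 1.56. O10-C8 has made 11% of its change in bond order, and C9-O1 has made 51% of its change in bond order. The two forming bonds have made 31% of their change in bond order on average.

Where on the path does this structure sit? The blind forecast that the transition state would be central does not hold: this is an early transition state.

Last come the energies. The level is ωB97M-V/def2-TZVP//B3LYP-D3(BJ)/def2-SVP in the gas phase and the energies are given in free energy (low modes after Grimme, 1 atm), unless something else is named; a barrier is counted from the complex of the two partners. Across the whole step the calculation gives a -7.7 kcal/mol reaction energy in free energy (low modes after Grimme, 1 atm) between the minima at the two ends of the path at ωB97M-V/def2-TZVP//B3LYP-D3(BJ)/def2-SVP in the gas phase. The climb to the saddle point is a barrier in free energy (low modes after Grimme, 1 atm) above the complex of the two partners at ωB97M-V/def2-TZVP//B3LYP-D3(BJ)/def2-SVP in the gas phase that comes to 10.2 kcal/mol. The blind forecast of 19.0 kcal/mol for the barrier in free energy (low modes after Grimme, 1 atm) above the complex of the two partners at ωB97M-V/def2-TZVP//B3LYP-D3(BJ)/def2-SVP in the gas phase was 8.8 kcal/mol too high.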